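Let us put the two structures on the board, exactly as they came: `FC(F)(F)[CH2:9]\[CH:3]=[CH:4]/[CH:7]=[CH:6]\C=C\Cl>>FC(F)(F)/[CH:9]=[CH:3]/[CH:4]=[CH:7]\[CH2:6]/C=C/Cl`. The forecaster thought of a thermal shift of one hydrogen along the chain. We can check that by reading the drawing atom by atom. On the left, C9 carries the trifluoromethyl group and H9, and a single bond joins it to C3. C3 and C4 share a double bond, C4 and C7 a single bond, C7 and C6 a double bond, and C6 bears the chlorovinyl group. On the right, the former H9 sits on C6, and C9 has a double bond to C3. The chain from C9 to C6 holds five carbons. So H9-C9 breaks and H9-C6 forms. In the drawing, C9-C3 rises to a double bond, C3-C4 drops to a single bond, C4-C7 rises to a double bond and C7-C6 drops to a single bond.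

As drawn, from left to right, this step is a [1,5]-sigmatropic hydrogen shift.

Let us follow the forecast through from there. The forecaster reasoned that no charges or radicals are created in this step. It reasoned that the hydrogen must be shared between two carbons that are both rehybridizing, and that this sharing should be what the barrier pays for. The forecaster argued that the substituents should matter mainly through the energies of the two ends. In the reactant the diene should be conjugated with the chlorovinyl group on C6. It reasoned that the newly saturated C6 would isolate that group in the product. The forecaster concluded that the product should lie above the reactant. The forecaster expected that lost conjugation to add to the barrier. A step that climbs should place the transition state toward the product, so the forecaster judged it late. That same lean should make H9-C6 the shorter of the two partial bonds and H9-C9 the longer. The forecaster reasoned that the trifluoromethyl group would polarize the transfer, and that C9 would release the hydrogen with some partial negative character. That should lengthen H9-C9 further.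

Now we turn to the calculation, and energies come onto the board with it. We fix our convention here: energies are given in electronic energy at ωB97M-V/def2-TZVP//B3LYP-D3(BJ)/def2-SVP in the gas phase, unless something else is named, and a barrier is counted from the reactant at its lowest located minimum. For the two ends of the step, the calculation has a reaction energy of 5.9 kcal/mol in electronic energy between the separate, relaxed molecules of the two sides at ωB97M-V/def2-TZVP//B3LYP-D3(BJ)/def2-SVP in the gas phase.

Next question: how high is the pass between them? We hold the geometries fixed and compare five treatments of the energy.

Keeping the structures of the saddle point and of the minima on both sides as B3LYP-D3(BJ)/def2-SVP gave them, the barrier in electronic energy above the reactant at its lowest located minimum in the gas phase is 41.2 kcal/mol at B3LYP-D3(BJ)/def2-SVP, 42.0 kcal/mol at B3LYP-D3(BJ)/6-31G(d), 42.5 kcal/mol at ωB97X-D/6-311+G(d,p), 41.7 kcal/mol at ωB97X-D/def2-SVP and 43.2 kcal/mol at ωB97M-V/def2-TZVP. The blind forecast of 37.0 kcal/mol for the barrier in electronic energy above the reactant at its lowest located minimum at ωB97M-V/def2-TZVP//B3LYP-D3(BJ)/def2-SVP in the gas phase was 6.2 kcal/mol too low.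

Let us go to the hydrogen in transit and mark its two ends on the board. The path starts from H9-C9 measuring 1.10 Å at the reactant end of the path and finishes with H9-C6 measuring 1.11 Å at the product end of the path.

Take the bond that forms, at the top of the pass. The optimised saddle point has H9-C6 measuring 1.45 Å at the transition state. The forecast of 1.40 Å for H9-C6 was 0.05 Å too short, which counts as a hit.

Now the bond that breaks, at that same point. Here the structure has H9-C9 measuring 1.44 Å. The forecast of 1.48 Å for H9-C9 was 0.04 Å too long, which counts as a hit.

Distances are one way to describe the saddle point, and electron bookkeeping is another. The charges are IAO charges and the bond orders are of Wiberg's kind, in the IAO basis, at B3LYP-D3(BJ)/def2-SVP. Around the hydrogen we write down H9-C6 with a bond order of 0.44 at the transition state and H9-C9 with a bond order of 0.45. Along the carbon chain, the pair drawn double on the right shows C9-C3 with a bond order of 1.38 and C4-C7 with a bond order of 1.51. The pair drawn single on the right shows C3-C4 with a bond order of 1.41 and C7-C6 with a bond order of 1.30.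

We can put the charges beside these, atom by atom, from the start of the path to the top. The travelling atom goes from a charge of 0.16 e on H9 at the reactant end of the path to a charge of 0.15 e on H9 at the transition state. The carbon it leaves goes from a charge of -0.29 e on C9 at the reactant end of the path to a charge of -0.25 e on C9 at the transition state. The carbon that receives it goes from a charge of -0.14 e on C6 at the reactant end of the path to a charge of -0.21 e on C6 at the transition state.

What remains on the board is the shape of the passage. The path runs in one stage, and along the path H9-C9 and H9-C6 change together. The saddle point also has a synchronicity of 0.96 at the transition state.

How far has each bond come at the top? H9-C6 has covered 48% of the way to its product bond order at the transition state, and H9-C9 has covered 52% of the way to its product bond order. The two forming and breaking bonds have made 50% of their change in bond order on average. The blind forecast that the transition state would be late does not hold: the transition state is central.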